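Notes on one nitrone and two terminal alkynes. Drawn for the cyclopropyl case, the reaction is `c1ccc([N+:9](=[CH2:3])[O-:6])cc1.C1CC1[C:4]#[CH:7]>>c1ccc([N:9]2[CH2:3][C:4](C3CC3)=[CH:7][O:6]2)cc1`. On the nitrone `[CH2:3]=[N+:9]([O-:6])c1ccccc1`, C3 is a bare methylene end, O6 is the oxygen, and N9 between them carries the phenyl group. On the alkyne `[CH:7]#[C:4]C1CC1`, C7 is the terminal carbon with its hydrogen, and C4 is the inner carbon carrying the cyclopropyl group. The other partner, `[CH:7]#[C:4]B(OC)OC`, is the same alkyne with a dimethoxyboryl group on C4. The one change therefore sits directly on an atom that gains a bond. Two bonds form: C3-C4 is a new bond, and O6-C7 closes a ring of five atoms. As drawn, C3-N9 drops to a single bond, and C4-C7 drops from a triple to a double bond.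

From the structures one would expect the nitrone to be an electron-rich partner with its largest occupied lobe on oxygen. The forecaster reasoned that such a partner should pair best with an electron-poor alkyne whose empty orbital is largest on C7. The forecaster argued that the vacant p orbital on boron should lower that empty orbital even with the two methoxy oxygens feeding it. It reasoned that boron should also accept the negative charge next to it as C3-C4 forms. The forecaster judged the cyclopropyl group a mild donor with only weak stabilization to offer. The forecaster expected the dimethoxyboryl member to have the lower barrier and guessed a size for the gap.

The setting, unless another is named: electronic energy, ωB97M-V/def2-TZVP//B3LYP-D3(BJ)/def2-SVP, the gas phase, with a barrier measured from the separated molecules. The blind forecast that the dimethoxyboryl member would have the lower barrier holds: the barrier in electronic energy above the separated molecules at ωB97M-V/def2-TZVP//B3LYP-D3(BJ)/def2-SVP in the gas phase for the cyclopropyl member, 12.1 kcal/mol, is higher than that for the dimethoxyboryl member, 6.3 kcal/mol. On the size of the gap, the blind forecast of 5.0 kcal/mol for the gap by which the dimethoxyboryl member would lie below the other, both barriers taken in electronic energy above the separated molecules at ωB97M-V/def2-TZVP//B3LYP-D3(BJ)/def2-SVP in the gas phase, came out 0.8 kcal/mol too small, which counts as a hit. The barrier in electronic energy above the separated molecules at ωB97M-V/def2-TZVP//B3LYP-D3(BJ)/def2-SVP in the gas phase of the cyclopropyl member lies 5.8 kcal/mol above that of the dimethoxyboryl member. For comparison, the barrier in electronic energy above the separated molecules at B3LYP-D3(BJ)/def2-SVP in the gas phase for the dimethoxyboryl member, 1.6 kcal/mol, is lower than that for the cyclopropyl member, 7.1 kcal/mol.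

Next, the two transition states, bond by bond. Bond orders are Wiberg bond orders in the IAO basis and charges are IAO charges, at B3LYP-D3(BJ)/def2-SVP. Start at the carbon carrying the group, with C3-C4: the share of its change in bond order that C3-C4 has made at the transition state of the dimethoxyboryl member, 29%, and that at the transition state of the cyclopropyl member, 33%, are about the same. Then the terminal carbon and O6-C7: the share of its change in bond order that O6-C7 has made at the transition state of the dimethoxyboryl member, 33%, is larger than that at the transition state of the cyclopropyl member, 27%. Within the boryl case, at the transition state of the dimethoxyboryl member, O6-C7 and C3-C4 are about equally far along. For the position along the path, the transition state is early in both members. At the end of the path, with the ring closed, the reaction energy in electronic energy between the separate, relaxed molecules of the two sides at ωB97M-V/def2-TZVP//B3LYP-D3(BJ)/def2-SVP in the gas phase for the dimethoxyboryl member, -51.2 kcal/mol, and that for the cyclopropyl member, -51.9 kcal/mol, are about the same.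

Back to the transition states for the charges, beginning with the atom that bears the group: the charge on C4 at the transition state of the dimethoxyboryl member, -0.21 e, is more negative than that at the transition state of the cyclopropyl member, -0.07 e. Over on the nitrone side, the charge on O6 at the transition state of the cyclopropyl member, -0.44 e, is more negative than that at the transition state of the dimethoxyboryl member, -0.41 e. At the terminal alkyne carbon, the charge on C7 at the transition state of the dimethoxyboryl member, -0.11 e, is more positive than that at the transition state of the cyclopropyl member, -0.17 e. Does the charge on C7 go along with the barrier here?

In this pair the lower barrier in electronic energy above the separated molecules at ωB97M-V/def2-TZVP//B3LYP-D3(BJ)/def2-SVP in the gas phase goes with the less negative charge on C7 at the transition state.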